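Which bond moves first in the step on the board? Start with the drawing: `O=CC[Se:7]CC=O.CC(C)[C:8](=[O:2])[O:1][OH:6]>>O=CC[Se:7](CC=O)=[O:6].CC(C)[C:8]([OH:2])=[O:1]`. As drawn, from left to right, this step is an oxidation of a selenide to the selenoxide by a peracid. Partner A is `O=CC[Se:7]CC=O`, which bears Se7, and partner B is `CC(C)[C:8](=[O:2])[O:1][OH:6]`, which bears O1, O2, O6, C8 and H6.

Now read the labels. In partner A, Se7 sits between two methylene groups, and each of these carries an aldehyde group. In partner B, O6 bears H6 and is joined to O1. O1 stands on the carbonyl carbon C8, O2 is the carbonyl oxygen, and an isopropyl group completes C8.

What has to change? Two bonds form, Se7-O6 and H6-O2, and two break, O6-H6 and O6-O1. In the same step, O1-C8 gains double-bond character and C8-O2 drops to a single bond. You have four bonds to watch, and that leaves open questions. Does the oxygen travel in one event with the hydrogen? Which partner gives electrons?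

Go to the saddle point, which has a single imaginary frequency of 253i cm-1. The optimised structure has 2.23 Å for Se7-O6 and 1.68 Å for H6-O2 and 1.00 Å for O6-H6 and 1.84 Å for O6-O1 at the transition state. Partner B starts out with O6-H6 measuring 0.99 Å at the reactant end of the path and O6-O1 measuring 1.43 Å.

One convention before you compare the bonds: by bond order is meant the Wiberg bond order in the IAO basis, by charge the IAO charge, at B3LYP-D3(BJ)/def2-SVP. How far has each bond come? Se7-O6 stands at 38% of its change in bond order at the transition state, and O6-O1 stands at 48% of its change in bond order. And the two bonds to H6? H6-O2 stands at 15% of its change in bond order, and O6-H6 stands at 7% of its change in bond order. As for the sequence, along the path O6-O1 changes before O6-H6, and along the path Se7-O6 changes before H6-O2. Along the path H6-O2 and O6-H6 change together. Along the path the bonds change in one stage, and the saddle point is early.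

Who gives the electrons? Compare Se7 with a charge of 0.20 e at the reactant end of the path with Se7 with a charge of 0.54 e at the transition state. On the other side, compare O1 with a charge of -0.16 e at the reactant end of the path with O1 with a charge of -0.34 e at the transition state. And the frontier orbitals? The gap from the HOMO of partner B to the LUMO of partner A at B3LYP-D3(BJ)/def2-SVP, 6.5 eV, is larger than the gap from the HOMO of partner A to the LUMO of partner B at B3LYP-D3(BJ)/def2-SVP, 5.7 eV.

Now the energy. The setting, unless another is named: electronic energy, ωB97M-V/def2-TZVP//B3LYP-D3(BJ)/def2-SVP, the gas phase, with a barrier measured from the separated molecules. How high is the climb? The calculation gives a 17.9 kcal/mol barrier at ωB97M-V/def2-TZVP//B3LYP-D3(BJ)/def2-SVP in the gas phase, in electronic energy, above the separated molecules.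

What does it cost to bend each partner into shape? Here you change level, and the electronic distortion energy of partner B at B3LYP-D3(BJ)/def2-SVP in the gas phase, 25.2 kcal/mol, is larger than that of partner A, 4.8 kcal/mol. The balance with the attraction between the partners runs like this: the 4.8 kcal/mol of electronic energy to distort partner A, the 25.2 kcal/mol of electronic energy to distort partner B and the electronic interaction energy of -23.6 kcal/mol between them add up to the barrier of 6.4 kcal/mol in electronic energy above the separated molecules at B3LYP-D3(BJ)/def2-SVP in the gas phase.

Where does the step end? Back at the top level, the two products lie at a reaction energy of -23.9 kcal/mol at ωB97M-V/def2-TZVP//B3LYP-D3(BJ)/def2-SVP in the gas phase, in electronic energy, between the separate, relaxed molecules of the two sides.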